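How high is the barrier of this step, and which number do I mean when I say "the barrier"?

Let us begin with the drawing, because everything else hangs on it: `C=C/[CH:2]=[N+:1](/C)[O-:5].COC[C:6](C)=[CH2:7]>>C=C[C@@H:2]1[N:1](C)[O:5][CH2:7][C@:6]1(C)COC`. C2 carries a vinyl group and is double-bonded to N1, and N1 bears a methyl group and O5. On the other partner, C6 bears a methyl group and a methoxymethyl group, while C7 is a bare methylene end. Two bonds form, C2-C6 and O5-C7, and they close a ring of five atoms. C2-N1 and C6-C7 each drop to a single bond.

The step drawn here, read from left to right, is a 1,3-dipolar cycloaddition of a nitrone to an alkene.

From the structures alone, one would expect a barrier somewhat above that of an alkene with no substituents. The forecaster reasoned that the vinyl group on C2 would have to give up part of its conjugation. The forecaster argued that the bond to C6 would add a further cost from the two groups on that carbon.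

Keep one saddle point in mind from here on, since only the way of counting will change. Every number needs a convention: unless the sentence names something else, read every energy as electronic energy at ωB97M-V/def2-TZVP on geometries from B3LYP-D3(BJ)/def2-SVP in the gas phase and every barrier as measured from the separated molecules. For this step the calculation gives a barrier of 19.5 kcal/mol at ωB97M-V/def2-TZVP//B3LYP-D3(BJ)/def2-SVP in the gas phase, in electronic energy, above the separated molecules. The blind forecast of 16.5 kcal/mol for the barrier in electronic energy above the separated molecules at ωB97M-V/def2-TZVP//B3LYP-D3(BJ)/def2-SVP in the gas phase was 3.0 kcal/mol too low.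

Now walk through the kinds of energy. Next comes a barrier of 21.0 kcal/mol at ωB97M-V/def2-TZVP//B3LYP-D3(BJ)/def2-SVP in the gas phase, in electronic energy with zero-point energy, above the separated molecules. The following rung is a barrier of 20.2 kcal/mol at ωB97M-V/def2-TZVP//B3LYP-D3(BJ)/def2-SVP in the gas phase, in enthalpy, above the separated molecules.

The rung after that is the quantity that enters a rate constant, the difference between the transition state and the reactants at a given temperature.

Here the calculation holds a barrier of 34.8 kcal/mol at ωB97M-V/def2-TZVP//B3LYP-D3(BJ)/def2-SVP in the gas phase, in free energy (harmonic, 1 atm), above the separated molecules. A different treatment of the low modes brings a barrier of 35.1 kcal/mol at ωB97M-V/def2-TZVP//B3LYP-D3(BJ)/def2-SVP in the gas phase, in free energy (low modes after Grimme, 1 atm), above the separated molecules. A change of standard state brings a barrier of 32.9 kcal/mol at ωB97M-V/def2-TZVP//B3LYP-D3(BJ)/def2-SVP in the gas phase, in free energy (harmonic, 1 M), above the separated molecules. With both choices made, the figure is a barrier of 33.2 kcal/mol at ωB97M-V/def2-TZVP//B3LYP-D3(BJ)/def2-SVP in the gas phase, in free energy (low modes after Grimme, 1 M), above the separated molecules.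

Now keep the structures and change the method: with the saddle point and the minima on both sides kept as optimised at B3LYP-D3(BJ)/def2-SVP, the barrier in electronic energy above the separated molecules in the gas phase comes to 15.0 kcal/mol at B3LYP-D3(BJ)/def2-SVP, 18.7 kcal/mol at PBE0-D3(BJ)/def2-TZVP, 20.0 kcal/mol at ωB97X-D/6-311+G(d,p), 16.6 kcal/mol at ωB97X-D/def2-SVP and 19.5 kcal/mol at ωB97M-V/def2-TZVP. Each of these can be read as a move away from the method of the geometry. Going from B3LYP-D3(BJ)/def2-SVP to ωB97X-D/def2-SVP//B3LYP-D3(BJ)/def2-SVP, in electronic energy in the gas phase, raises the barrier, counted from the separated molecules, by 1.6 kcal/mol. Likewise, going from B3LYP-D3(BJ)/def2-SVP to PBE0-D3(BJ)/def2-TZVP//B3LYP-D3(BJ)/def2-SVP, in electronic energy in the gas phase, raises the barrier, counted from the separated molecules, by 3.7 kcal/mol. And going from B3LYP-D3(BJ)/def2-SVP to ωB97X-D/6-311+G(d,p)//B3LYP-D3(BJ)/def2-SVP, in electronic energy in the gas phase, raises the barrier, counted from the separated molecules, by 5.0 kcal/mol.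

Solvent comes last, with two continuum models for each of two solvents. At B3LYP-D3(BJ)/def2-SVP, in electronic energy, a conductor-like polarizable continuum model of toluene in place of the gas phase raises the barrier, counted from the separated molecules, by 1.6 kcal/mol, and at B3LYP-D3(BJ)/def2-SVP, in electronic energy, the SMD (solvation model based on density) continuum model of toluene in place of the gas phase raises the barrier, counted from the separated molecules, by 1.8 kcal/mol. For the second solvent, at B3LYP-D3(BJ)/def2-SVP, in electronic energy, a conductor-like polarizable continuum model of acetonitrile in place of the gas phase raises the barrier, counted from the separated molecules, by 3.0 kcal/mol, and at B3LYP-D3(BJ)/def2-SVP, in electronic energy, the SMD (solvation model based on density) continuum model of acetonitrile in place of the gas phase raises the barrier, counted from the separated molecules, by 2.4 kcal/mol.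

That leaves the question of where the step leads. The forecaster reasoned that two pi bonds would give way to two sigma bonds, and that the lost vinyl conjugation and the new quaternary centre at C6 would trim the energy released.

The step has a -28.2 kcal/mol reaction energy at ωB97M-V/def2-TZVP//B3LYP-D3(BJ)/def2-SVP in the gas phase, in electronic energy, between the separate, relaxed molecules of the two sides. The blind forecast of -25.0 kcal/mol for the reaction energy in electronic energy between the separate, relaxed molecules of the two sides at ωB97M-V/def2-TZVP//B3LYP-D3(BJ)/def2-SVP in the gas phase was 3.2 kcal/mol too high. The path has a -17.8 kcal/mol reaction energy at ωB97M-V/def2-TZVP//B3LYP-D3(BJ)/def2-SVP in the gas phase, in electronic energy, between the minima at the two ends of the path. The same path shows a -9.7 kcal/mol reaction energy at B3LYP-D3(BJ)/def2-SVP in the gas phase, in electronic energy, between the minima at the two ends of the path.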